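I start at the reactant end, with every bond still as drawn. The step is `Clc1cccc(C(c2cccc(Cl)c2)[S@H+:3][SiH2-:2])c1>>Clc1cccc(C(c2cccc(Cl)c2)[S:3][SiH3:2])c1`.

I read the left side atom by atom. S3 has three partners: Si2, H3 and the carbon that holds the two chlorophenyl rings. S3 bears a formal plus charge. Si2 bears a formal minus charge and has two hydrogens of its own. The two formal charges stand on neighbouring atoms, and the left side is neutral overall. Each ring carries one chlorine, and neither ring takes part in the bonds that change.

Now the right side. S3 has two partners, Si2 and that same carbon. Si2 has three hydrogens, the former H3 among them. Both formal charges are gone.

I commit to the count. Si2-H3 forms. S3-H3 breaks. One bond forms, one bond breaks, and H3 is the atom that changes partner. Si2 and S3 are bonded on both sides.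

The step drawn here, read from left to right, is a shift of a hydrogen from sulfur to silicon in the Lewis adduct of a silylene with a single thiol molecule, the second half of the insertion into the S-H bond, computed in the gas phase.

Two things stay open for me: where the transition state lies, and how high the barrier is. I fix my terms now: the setting, unless another is named: electronic energy, B3LYP-D3(BJ)/def2-SVP, the gas phase, with a barrier measured from the minimum at the reactant end of the path. By bond order is meant the Wiberg bond order in the IAO basis.

Now I walk the path. I keep my eye on H3 and its two distances, to Si2 and to S3.

The point at 8% of the stretch of the path in which the bonds change has an electronic energy at B3LYP-D3(BJ)/def2-SVP in the gas phase of 10.3 kcal/mol above the minimum at the reactant end of the path, with 2.24 Å for Si2-H3 (bond order 0.08), 1.37 Å for S3-H3 (0.90).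

I stay with H3. Where does the transition state lie? The transition state comes at 57% of the stretch of the path in which the bonds change.

How far along are the changing bonds at that saddle point? At the transition state the two forming and breaking bonds stand, on average, at 54% of their change in bond order; under 40% counts as early and over 60% as late, so it is central; the per cent of the stretch measures something else, the place on the way.

How high is the barrier? The calculation gives a barrier that comes to 14.1 kcal/mol in electronic energy above the minimum at the reactant end of the path at B3LYP-D3(BJ)/def2-SVP in the gas phase. Beside it stands a barrier that comes to 17.9 kcal/mol in electronic energy above the minimum at the reactant end of the path at ωB97M-V/def2-TZVP//B3LYP-D3(BJ)/def2-SVP in the gas phase.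

I go on along the path, back to H3 and its two partners, Si2 and S3.

The point at 78% of the stretch of the path in which the bonds change has an electronic energy at B3LYP-D3(BJ)/def2-SVP in the gas phase of 11.9 kcal/mol above the minimum at the reactant end of the path, with 1.55 Å for Si2-H3 (bond order 0.74), 1.81 Å for S3-H3 (0.23). At 78% of that stretch the path is not yet at its end: the energy there lies 57.2 kcal/mol above the minimum at the product end of the path. For the whole step I have a -45.3 kcal/mol reaction energy in electronic energy between the minima at the two ends of the path at B3LYP-D3(BJ)/def2-SVP in the gas phase.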